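`COC(=O)[C:8]([C:3](C)=[CH2:9])=[CH2:1].FC(F)(F)[CH:5]=[O:4]`

Two new bonds go on the board, C9-C5 and C1-O4, and they belong to this step: `COC(=O)[C:8]([C:3](C)=[CH2:9])=[CH2:1].FC(F)(F)[CH:5]=[O:4]>>COC(=O)[C:8]1=[C:3](C)[CH2:9][C@@H:5](C(F)(F)F)[O:4][CH2:1]1`. Let us read the drawing slowly. C9 is the methylene end on C3, and C3 also carries a methyl group. C1 is the methylene end on C8, and C8 also carries the ester group. C5 is the aldehyde carbon with the trifluoromethyl group, and O4 is its oxygen. C5-O4 drops to a single bond. C9-C3 and C8-C1 each drop to a single bond, and C3-C8 rises to a double bond. A ring of six atoms closes in the product, running through C1, C8, C3, C9, C5 and O4. The step drawn here, read from left to right, is a hetero-Diels-Alder reaction of a diene with a heterodienophile. The saddle point on this path is the exo one, with the trifluoromethyl group as the reference group, and its reacting atoms form a ring of six.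

What we want to pin down is the barrier. How high is it? From where do we count it? What becomes of it when we hold the geometries and change the method?

Before we write an energy, we fix our terms: unless something else is named, barriers are counted from the separated molecules and given in electronic energy, in the gas phase, at ωB97M-V/def2-TZVP//B3LYP-D3(BJ)/def2-SVP. The calculation gives a barrier of 13.6 kcal/mol at ωB97M-V/def2-TZVP//B3LYP-D3(BJ)/def2-SVP in the gas phase, in electronic energy, above the separated molecules. The two partners also form a complex, and that minimum is a starting point of its own. From there the saddle point has a barrier of 18.6 kcal/mol at ωB97M-V/def2-TZVP//B3LYP-D3(BJ)/def2-SVP in the gas phase, in electronic energy, above the complex of the two partners.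

How far apart do the two zeros lie on the method that produced the geometries? Counted from the complex of the two partners the barrier in electronic energy at B3LYP-D3(BJ)/def2-SVP in the gas phase is 6.9 kcal/mol higher than counted from the separated molecules. The depth of the complex is no sharp number here: in a double-zeta basis close partners borrow each other's basis functions, and that lowers both the complex and the transition state by a few kcal/mol against the separated molecules.

Now we keep the structures on the board and change the method. On the geometries optimised at B3LYP-D3(BJ)/def2-SVP, the saddle point's and those of the minima on both sides, the barrier in electronic energy above the separated molecules in the gas phase comes to 7.2 kcal/mol at B3LYP-D3(BJ)/def2-SVP, 9.8 kcal/mol at M06-2X/6-31G(d), 5.8 kcal/mol at PBE0-D3(BJ)/def2-SVP, 9.2 kcal/mol at PBE0-D3(BJ)/def2-TZVP and 13.6 kcal/mol at ωB97M-V/def2-TZVP. Each of the other methods can also be set against the one that gave the geometries. For the first of them, going from B3LYP-D3(BJ)/def2-SVP to M06-2X/6-31G(d)//B3LYP-D3(BJ)/def2-SVP, in electronic energy in the gas phase, raises the barrier, counted from the separated molecules, by 2.6 kcal/mol. For the second, going from B3LYP-D3(BJ)/def2-SVP to PBE0-D3(BJ)/def2-SVP//B3LYP-D3(BJ)/def2-SVP, in electronic energy in the gas phase, lowers the barrier, counted from the separated molecules, by 1.4 kcal/mol. For the third, going from B3LYP-D3(BJ)/def2-SVP to PBE0-D3(BJ)/def2-TZVP//B3LYP-D3(BJ)/def2-SVP, in electronic energy in the gas phase, raises the barrier, counted from the separated molecules, by 2.0 kcal/mol.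

Where does the step lead? The step has a reaction energy of -31.2 kcal/mol at B3LYP-D3(BJ)/def2-SVP in the gas phase, in electronic energy, between the minima at the two ends of the path. It has a reaction energy of -32.0 kcal/mol at ωB97M-V/def2-TZVP//B3LYP-D3(BJ)/def2-SVP in the gas phase, in electronic energy, between the minima at the two ends of the path.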